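Across `C[N+:10](=[CH2:6])[CH-:1][C:3](C1OCCO1)=[C:4](C)[CH3:7]>>C[N:10]([CH3:6])/[CH:1]=[C:3](/C1OCCO1)[C:4](C)=[CH2:7]`, H7-C6 has to be made and H7-C7 has to be broken. As drawn, from left to right, this step is a [1,6] shift of hydrogen from a methyl group, cis to the dipole on the far carbon of the vinyl group, to the methylene end of a vinyl azomethine ylide, giving an N-methyl-1-aminodiene. The reactant `[CH2:6]=[N+:10](C)[CH-:1][C:3](=[C:4](C)[CH3:7])C1OCCO1` is neutral overall, with a formal positive charge on N10 and a formal negative charge on C1. N10 bears a methyl group, is drawn doubly bonded to the methylene carbon C6, and is singly bonded to C1, which carries one hydrogen. C1 is attached to C3, and C3 is drawn doubly bonded to C4. C3 also bears a five-membered ring with two oxygen atoms, joined through the ring carbon that lies between those oxygens. C4 bears two methyl groups: C7 is the carbon of one of them, and H7 is one of its three hydrogens. As H7 passes from C7 to C6, N10-C6 drops to a single bond and C3-C1 rises to a double bond. C7-C4 rises to a double bond, and C4-C3 drops to a single bond. The product `[CH2:7]=[C:4](C)/[C:3](=[CH:1]\[N:10](C)[CH3:6])C1OCCO1` carries no formal charges: N10 now bears two methyl groups, and C4 bears a methylene end. Counted from the reactant at its lowest located minimum: electronic energies, gas phase, geometries from B3LYP-D3(BJ)/def2-SVP throughout. The barrier of this step: 2.1 kcal/mol at B3LYP/def2-SVP; 3.4 kcal/mol at B3LYP-D3(BJ)/def2-SVP; the move, +1.3 kcal/mol. Computed alike, 127 steps of its class show a median move of -1.5 kcal/mol; eight of ten moves range from -2.2 kcal/mol to -0.2 kcal/mol: this step lies over the upper end of that span. What carries over to a next step computed alike is the barrier at B3LYP/def2-SVP plus the class's median, with an allowance of 1.3 kcal/mol, as an estimate of the barrier at B3LYP-D3(BJ)/def2-SVP: eight of ten or more of the steps counted came within the allowance. This step's own barriers, 2.1 kcal/mol at B3LYP/def2-SVP and 3.4 kcal/mol at B3LYP-D3(BJ)/def2-SVP, differ by 1.3 kcal/mol; once the median is added the distance is 2.8 kcal/mol (the sum: 0.6 kcal/mol): outside the allowance; here the barrier at B3LYP/def2-SVP taken as it is lies nearer than the sum. The 127 steps counted include this step.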